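What can I read from the structures of this azide and alkyne, and what margin do I keep on the barrier of a further step like it?

Look at the groups on the reacting atoms in the drawing, `C[Si](C)(C)[N:3]=[N+:7]=[N-:1].c1cc([C:9]#[CH:6])ccn1>>C[Si](C)(C)[n:3]1[n:7][n:1][cH:6][c:9]1-c1ccncc1`: a trimethylsilyl group sits on N3, a pyridine ring sits on C9, and a hydrogen sits on C6. As drawn, from left to right, this step is a 1,3-dipolar cycloaddition of an azide to an alkyne.

The azide is a chain of three nitrogens, with N7 in the middle carrying a formal positive charge and N1 at the end carrying a formal negative charge. N1 has no substituent. The alkyne is a pyridine whose ring carbon para to the ring nitrogen holds the triple bond between C9 and C6, with C6 as the terminal carbon.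

Two new bonds link these molecules. N3-C9 forms between the nitrogen with the silicon and the alkyne carbon with the pyridine ring. N1-C6 forms between the unsubstituted end of the azide and the alkyne carbon with the hydrogen.

The product holds a new five-membered ring of N3, N7, N1, C6 and C9, in which N3 bears the trimethylsilyl group, C9 the pyridine ring and C6 its hydrogen. N3-N7, N7-N1 and C9-C6 are now bonds of that ring, where the reactants draw them as double, double and triple.

The two barriers are taken from the separated molecules; one level serves throughout, B3LYP-D3(BJ)/def2-SVP in the gas phase, for geometries and harmonic frequencies too; in this class two molecules meet at the saddle point. Zero-point energy is what a molecule's vibrations keep at absolute zero; a barrier takes in its change from starting point to saddle point. The electronic barrier of this step, 14.2 kcal/mol, becomes 14.8 kcal/mol with zero-point energy: the correction amounts to +0.6 kcal/mol. 177 steps counted for the class: a median correction of +0.7 kcal/mol, four in five between +0.5 kcal/mol and +0.9 kcal/mol; this step's correction lies inside that range. A margin of 0.2 kcal/mol around the electronic barrier plus 0.7 kcal/mol took in at least four in five of these steps: keep it for a further step. The rule's answer for this step is 14.9 kcal/mol, the calculated barrier 14.8 kcal/mol; they part by 0.1 kcal/mol: inside the margin.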